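`O[C@@H](C1CCCCC1)[C@@H]1O[C@@H]1[C:7](C1CCCCC1)=[O:2].[FeH2:4]<-1<-2(<-[C-]#[O+])<-[P:5](CC[NH:8]2CC[P:9]1(C)C)(C)C`

On both sides of this step Fe4 keeps H4a, the carbon monoxide and its donors N8, P5 and P9, while the organic partner keeps its epoxide ring, its hydroxyl and both cyclohexyl rings. That leaves your question: what does it cost H4b to cross from iron to C7? Here is the step.

`O[C@@H](C1CCCCC1)[C@@H]1O[C@@H]1[C:7](C1CCCCC1)=[O:2].[FeH2:4]<-1<-2(<-[C-]#[O+])<-[P:5](CC[NH:8]2CC[P:9]1(C)C)(C)C>>[FeH+:4]<-1<-2(<-[C-]#[O+])<-[NH:8](CC[P:5]2(C)C)CC[P:9]1(C)C.O[C@@H](C1CCCCC1)[C@@H]1O[C@@H]1[C@@H:7](C1CCCCC1)[O-:2]`

At the start Fe4 holds carbon monoxide and an amine pincer with two dimethylphosphino arms. H4a and H4b sit on Fe4 as well, and H8 sits on N8. In the partner, C7 bears O2 and a cyclohexyl ring and is bonded to the epoxide ring, whose other carbon carries the carbon with the hydroxyl and another cyclohexyl ring. By the drawing, C7-H4b forms, and Fe4-H4b breaks. In kind, the step is a hydride transfer from iron to a carbonyl carbon, which gives an ion pair. H4b is the atom to follow from here. Both geometries and energies are those of a neural network potential, OrbMol v2. All three points were computed with paired spins, as a singlet.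

The forecaster saw the drawing, the kind of step, the method and a note on the starting form, but no number. The forecaster took the iron centre for electron-rich and neutral, with H4a and H4b most likely opposite each other, each weakening the other's bond to iron and leaving H4b strongly hydridic. It reckoned that carbon monoxide drew some density from the metal, while the donating phosphine arms largely made up for this, and their small methyl groups left the approach open. It thought H8 would hydrogen-bond to O2 and steer the carbonyl toward H4b, a hold that grew as negative charge built on O2 and made an ion pair affordable in the gas phase, with H8 staying on N8 and only the hydride moving. It judged the ketone activated, as the neighbouring epoxide withdrew electrons inductively, and it allowed that the free hydroxyl might add a further contact to O2 or stabilise the developing alkoxide. The cyclohexyl group on C7 seemed to it to add some crowding at little cost, the hydride being small and the transfer outer-sphere. Charge separation in the gas phase, it reasoned, pushed the top of the barrier later than the reactivity of the hydride alone suggested, though the hydrogen bond offset much of this. It settled on a low barrier counted from the associated minimum, with Fe4-H4b stretched only modestly and C7-H4b still long at the top of the barrier.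

Now to the calculated path. At the start the two drawn molecules lie together as one complex. OrbMol v2 imitates ωB97M-V/def2-TZVPD; a small network trained at this level on similar steps corrected the electronic energies. Electronic energies hold no zero-point energy, and a hydrogen moves in this step. Gas-phase electronic energy is meant, measured from the first minimum. Your answer is a saddle point 5.6 kcal/mol above the start. The barrier starts from one arrangement and conformer of the partners, and a lower one is not ruled out. The end minus the start is 0.5 kcal/mol, too little to call one the lower. On the barrier the forecaster gave 9.0 kcal/mol, which is 3.4 kcal/mol too high.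

The atom in flight comes next. At the top of the barrier C7-H4b stands at 1.63 Å, and Fe4-H4b is 1.67 Å at the top of the barrier. The forecast of 1.55 Å for C7-H4b at the saddle ended up 0.08 Å too short, and the guess for Fe4-H4b in the transition state, 1.69 Å, was 0.02 Å too long. O2···H8 is 1.78 Å at the top of the barrier, and N8-H8 is 1.03 Å at the top of the barrier. At the top of the barrier O2-C7 is 1.25 Å, and at the top of the barrier Fe4-H4a reads 1.54 Å. The frame around iron reads as follows. Fe4-N8 is 2.07 Å at the top of the barrier, and Fe4-P5 reads 2.18 Å at the top of the barrier. Fe4-P9 is 2.19 Å at the top of the barrier.

Last comes the final form. The step ends at an ion pair, in which O2 is held by H8 on N8. It is not drawn, but at the end H4b is still held by Fe4 as well. No bond lengths are given for the start and the end, as too few were checked. The other steps of the cycle were not calculated.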